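Question: what barrier does the step below have at each of several levels of theory, and how far does each number lie from the one at the level where the geometries were found?

As drawn, the reaction is `[CH2:3]=[S+:8][O-:9].C[C:6](C)=[CH:5]c1ccncc1>>C[C:6]1(C)[O:9][S:8][CH2:3][C@@H:5]1c1ccncc1`. On the alkene, C6 carries two methyl groups, and C5 carries one hydrogen and a pyridine ring, joined through the ring carbon opposite the nitrogen. The other molecule is a chain of three atoms: the methylene end C3, then S8 with a formal positive charge, then O9 with a formal negative charge. The drawn product holds a ring of five atoms, in the sequence C3, S8, O9, C6, C5. Two bonds form: C3-C5 and O9-C6. In the same step, C3-S8 drops to a single bond and C5-C6 drops to a single bond. The step drawn here, read from left to right, is a 1,3-dipolar cycloaddition of a sulfine (a thiocarbonyl oxide) to an alkene.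

The saddle point and the minima on both sides were optimised at B3LYP-D3(BJ)/def2-SVP, and each other level is a single point on those geometries. At the saddle point, which is exo, the reacting atoms form a ring of five atoms. How high is the barrier at the geometry's own level, what do the other levels give, and how far does each stand from the first?

Barriers are counted from the separated molecules; unless something else is named they are given in electronic energy, in the gas phase, at B3LYP-D3(BJ)/def2-SVP. For this saddle point the calculation finds a barrier in electronic energy above the separated molecules at B3LYP-D3(BJ)/def2-SVP in the gas phase that comes to 7.3 kcal/mol. The first of the single points yields a barrier in electronic energy above the separated molecules at B3LYP/6-31G(d)//B3LYP-D3(BJ)/def2-SVP in the gas phase that comes to 17.9 kcal/mol. The second brings a barrier in electronic energy above the separated molecules at M06-2X/6-311+G(d,p)//B3LYP-D3(BJ)/def2-SVP in the gas phase that comes to 11.5 kcal/mol. The third brings a barrier in electronic energy above the separated molecules at M06-2X/def2-TZVP//B3LYP-D3(BJ)/def2-SVP in the gas phase that comes to 18.1 kcal/mol.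

Now the reaction energies, with the levels in the same sequence. Passing from the two separate molecules to the ring, the step has a reaction energy of -45.9 kcal/mol in electronic energy between the separate, relaxed molecules of the two sides at B3LYP-D3(BJ)/def2-SVP in the gas phase. The first single point yields a reaction energy of -34.6 kcal/mol in electronic energy between the separate, relaxed molecules of the two sides at B3LYP/6-31G(d)//B3LYP-D3(BJ)/def2-SVP in the gas phase. The second brings a reaction energy of -50.7 kcal/mol in electronic energy between the separate, relaxed molecules of the two sides at M06-2X/6-311+G(d,p)//B3LYP-D3(BJ)/def2-SVP in the gas phase. The third brings a reaction energy of -38.4 kcal/mol in electronic energy between the separate, relaxed molecules of the two sides at M06-2X/def2-TZVP//B3LYP-D3(BJ)/def2-SVP in the gas phase.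

That leaves the distance of each barrier from the first one, taken in the same sequence. Set against B3LYP-D3(BJ)/def2-SVP, B3LYP/6-31G(d)//B3LYP-D3(BJ)/def2-SVP raises the barrier, counted from the separated molecules, by 10.6 kcal/mol, both in electronic energy in the gas phase. Next, set against B3LYP-D3(BJ)/def2-SVP, M06-2X/6-311+G(d,p)//B3LYP-D3(BJ)/def2-SVP raises the barrier, counted from the separated molecules, by 4.2 kcal/mol, both in electronic energy in the gas phase. Finally, set against B3LYP-D3(BJ)/def2-SVP, M06-2X/def2-TZVP//B3LYP-D3(BJ)/def2-SVP raises the barrier, counted from the separated molecules, by 10.8 kcal/mol, both in electronic energy in the gas phase.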